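Start with what is drawn: `C[Si](C)(C)O[C:5](=[CH2:1])[O:3][CH2:2]/[CH:6]=[CH:8]/C(F)(F)F>>C[Si](C)(C)O[C:5]([CH2:1][C@H:8](C(F)(F)F)[CH:6]=[CH2:2])=[O:3]` for the trifluoromethyl member and `C[Si](C)(C)O[C:5](=[CH2:1])[O:3][CH2:2]/[CH:6]=[CH:8]/Cl>>C[Si](C)(C)O[C:5]([CH2:1][C@@H:8](Cl)[CH:6]=[CH2:2])=[O:3]` for the chloro member. C5 carries two oxygens: one bears the trimethylsilyl group, the other is O3, and C5 is double-bonded to the methylene end C1. From O3 the chain runs through the methylene C2 to the alkene carbons C6 and C8. C8 carries the one thing that changes, a trifluoromethyl group in one member and a chloro group in the other. Nothing else differs. Across the step C1-C8 forms and O3-C2 breaks, while C1-C5 drops to a single bond, C5-O3 rises to a double bond, C2-C6 rises to a double bond and C6-C8 drops to a single bond. The reacting atoms form a ring of six atoms, a chair at the transition state. The varied group sits directly on an atom that gains a bond.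

The forecaster pictured C1 as a nucleophilic carbon approaching C8 while the bond to O3 would loosen. It reasoned that a group on C8 pulling electron density away would make C8 a better acceptor and would bring the barrier down. The forecaster thought the trifluoromethyl group would do just that, with no lone pairs to push back into the alkene. It reasoned that the chloro group would withdraw too, but that its lone pairs would partly cancel the effect. The forecaster expected the trifluoromethyl member to have the lower barrier, and it guessed a size for the gap between the two.

Here the level is ωB97M-V/def2-TZVP//B3LYP-D3(BJ)/def2-SVP in the gas phase, energies are told in electronic energy and a barrier is measured from the reactant at its lowest located minimum, save where something else is named. On the order of the two members, the blind forecast that the trifluoromethyl member would have the lower barrier holds: the barrier in electronic energy above the reactant at its lowest located minimum at ωB97M-V/def2-TZVP//B3LYP-D3(BJ)/def2-SVP in the gas phase for the chloro member, 25.8 kcal/mol, is higher than that for the trifluoromethyl member, 24.7 kcal/mol. The blind forecast of 2.0 kcal/mol for the gap by which the trifluoromethyl member would lie below the other, both barriers taken in electronic energy above the reactant at its lowest located minimum at ωB97M-V/def2-TZVP//B3LYP-D3(BJ)/def2-SVP in the gas phase, came out 0.9 kcal/mol too large, which counts as a hit. In the calculation, the barrier in electronic energy above the reactant at its lowest located minimum at ωB97M-V/def2-TZVP//B3LYP-D3(BJ)/def2-SVP in the gas phase of the chloro member lies 1.1 kcal/mol above that of the trifluoromethyl member.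

That leaves the transition states themselves, where the varied group stands at one end of the forming bond. The bond orders are of Wiberg's kind, in the IAO basis and the charges are IAO charges, at B3LYP-D3(BJ)/def2-SVP. At the forming bond, C1-C8 at the transition state of the trifluoromethyl member, 2.39 Å, is shorter than that bond at the transition state of the chloro member, 2.43 Å. On the breaking side, O3-C2 at the transition state of the trifluoromethyl member, 1.82 Å, is shorter than that bond at the transition state of the chloro member, 1.88 Å. Within the chloro member, at the transition state of the chloro member, O3-C2 is further along than C1-C8. For the pair, the transition state is early in both members.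

The charge on the carbon that carries the group is the next thing to read. On that atom, the charge on C8 at the transition state of the chloro member, -0.09 e, is more positive than that at the transition state of the trifluoromethyl member, -0.14 e. Around the rest of the ring, the two members are about the same in the charge on C1, the charge on O3 and the charge on C2, all at the transition state.

Where the step ends, the reaction energy in electronic energy between the reactant and the product, each at its lowest located minimum at ωB97M-V/def2-TZVP//B3LYP-D3(BJ)/def2-SVP in the gas phase for the chloro member, -34.9 kcal/mol, is higher than that for the trifluoromethyl member, -36.1 kcal/mol. Taken at the level of the geometries alone, the barrier in electronic energy above the reactant at its lowest located minimum at B3LYP-D3(BJ)/def2-SVP in the gas phase for the trifluoromethyl member, 21.5 kcal/mol, and that for the chloro member, 20.9 kcal/mol, are about the same.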